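Which bonds have to be made and broken in `C[S@@:2](=O)[O:7][CH2:8][C:4](C=O)=[CH2:6]>>C[S:2](=O)([CH2:6][C:4](C=O)=[CH2:8])=[O:7]`? C6-S2 has to form and C8-O7 has to break.

As drawn, from left to right, this step is a [2,3] rearrangement of an allyl sulfinate to an allyl sulfone.

What does the reactant carry at its reacting atoms? S2 bears a methyl group, an oxo oxygen and O7. O7 is joined to the methylene carbon C8, and C8 to C4. C4 bears an aldehyde group and a double bond to the terminal methylene carbon C6.

Which other bonds of this chain change as drawn? C4-C8 rises to a double bond, C6-C4 drops to a single bond, and O7-S2 rises to a double bond.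

What is new in the product? S2 now bears two oxo oxygens and C6, and C8 is the terminal methylene carbon.

What do the reacting atoms form at the saddle point? S2, O7, C8, C4 and C6 form a ring of five atoms.

Gas phase, electronic energies, barriers from the reactant at its lowest located minimum; the geometries come from B3LYP-D3(BJ)/def2-SVP. From B3LYP-D3(BJ)/def2-SVP to ωB97M-V/def2-TZVP this step's barrier goes from 33.4 kcal/mol to 32.3 kcal/mol: by -1.1 kcal/mol. In its class 98 steps are computed alike, median move +0.7 kcal/mol; between -0.7 kcal/mol and +1.6 kcal/mol fall eight of ten moves: this step lies under the lower end of that span. The steps scatter around the class's median move, +0.7 kcal/mol, by more than its size, so mind the allowance first; the ωB97M-V/def2-TZVP barrier of a next step computed alike is estimated from its B3LYP-D3(BJ)/def2-SVP barrier by adding the class's median, and 1.4 kcal/mol is the allowance: eight of ten or more of the steps counted came within the allowance. Taken as it is, this step's barrier at B3LYP-D3(BJ)/def2-SVP misses the one at ωB97M-V/def2-TZVP by 1.1 kcal/mol; the sum with the median, 34.1 kcal/mol, is 1.8 kcal/mol off, outside the allowance; here the barrier at B3LYP-D3(BJ)/def2-SVP taken as it is lies nearer than the sum. The 98 steps counted include this step.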